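Start with what sits around the reacting atoms in `C=C(C)[N:2]([NH2:9])[CH2:8][OH:5]`. N2 carries three groups: an isopropenyl group, the amino nitrogen N9 with its hydrogens, and the methylene carbon C8, which in turn bears the hydroxyl oxygen O5. H9 is one of the hydrogens on N9. The products are `[H]/[N:9]=[N+:2](\C(=C)C)[CH2-:8]` and water, `[OH2:5]`.

Read as bonds, the step is a loss of water. C8-O5 breaks, N9-H9 breaks, and O5-H9 forms, so the hydroxyl group leaves C8 and takes a hydrogen from N9 with it. What remains is drawn with a positive formal charge on N2, a negative one on C8, and a double bond between N9 and N2. At the saddle point the reacting atoms N2, C8, O5, H9 and N9 form a ring of five atoms.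

How high is the climb to that ring? And how much does the answer move when the same structures are handed to another functional and another basis set? The saddle point and the minima on both sides were optimised once, and every other level is a single point on those structures. For the conventions, the level is B3LYP-D3(BJ)/def2-SVP in the gas phase and the energies are given in electronic energy, unless something else is named; a barrier is counted from the minimum at the reactant end of the path.

For the barriers, the calculation finds that with the saddle point and the minima on both sides kept as optimised at B3LYP-D3(BJ)/def2-SVP, the barrier in electronic energy above the minimum at the reactant end of the path in the gas phase comes to 53.8 kcal/mol at B3LYP/def2-SVP, 57.1 kcal/mol at M06-2X/def2-TZVP, 55.3 kcal/mol at ωB97M-V/def2-TZVP and 53.6 kcal/mol at B3LYP-D3(BJ)/def2-SVP.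

Next comes the energy of the step from end to end. With the geometry's own method the calculation gives a reaction energy of 25.5 kcal/mol in electronic energy between the minima at the two ends of the path at B3LYP-D3(BJ)/def2-SVP in the gas phase. Leaving out the dispersion term gives a reaction energy of 24.7 kcal/mol in electronic energy between the minima at the two ends of the path at B3LYP/def2-SVP//B3LYP-D3(BJ)/def2-SVP in the gas phase. The two remaining functionals give a reaction energy of 28.7 kcal/mol in electronic energy between the minima at the two ends of the path at M06-2X/def2-TZVP//B3LYP-D3(BJ)/def2-SVP in the gas phase and a reaction energy of 28.2 kcal/mol in electronic energy between the minima at the two ends of the path at ωB97M-V/def2-TZVP//B3LYP-D3(BJ)/def2-SVP in the gas phase.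

Now the shifts of the barrier against the geometry's own level, in the same order. For the dispersion term, at B3LYP-D3(BJ)/def2-SVP, in electronic energy, the D3(BJ) dispersion term moves the barrier, counted from the minimum at the reactant end of the path, by 0.2 kcal/mol, which counts as about the same. For the next functional, going from B3LYP-D3(BJ)/def2-SVP to M06-2X/def2-TZVP//B3LYP-D3(BJ)/def2-SVP, in electronic energy in the gas phase, raises the barrier, counted from the minimum at the reactant end of the path, by 3.5 kcal/mol. Finally, going from B3LYP-D3(BJ)/def2-SVP to ωB97M-V/def2-TZVP//B3LYP-D3(BJ)/def2-SVP, in electronic energy in the gas phase, raises the barrier, counted from the minimum at the reactant end of the path, by 1.7 kcal/mol.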